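A: Here is the structure: `CCN(CC)Cc1c[c:5]([F:6])[c:2](-[c:8]2[cH:1]nc3ccc(-c4cccc([S@@+](C)[O-])c4)[n:7][n:3]32)[cH:9]c1`.

B: Walk me in from the diethylamino end.

A: That nitrogen holds a methylene, and the methylene sits on a benzene ring. Straight across that ring from the methylene lies C2, and C5 stands beside C2.

B: What hangs on C2?

A: C2 is bonded to C8, a carbon of a five-membered ring. That ring is fused through bridgehead N3 to a six-membered ring, where N7 is bonded to N3. Beyond N7, the six-membered ring carries a second benzene ring, which ends the molecule with a methyl sulfoxide group. The moving part is C8-C2.

B: What sort of motion is that?

A: No bond forms or breaks: this is a rotation around the bond between two aromatic rings, through the plane.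

B: Which atoms flank that axis?

A: Of the four atoms beside the axis, C1 bears a hydrogen, N3 belongs to a fused ring, C9 bears a hydrogen and C5 bears a fluorine.

B: Which atoms meet in the flat form under study?

A: In the flat form N3 lines up with C9, and C1 with C5.

B: What supplied the figures?

A: Behind both energies and geometries stands OrbMol v2, a neural network potential.

B: Tell me the forecast first, made from the drawing and the motion alone.

A: The forecaster reasoned that a five-membered ring splays its outer bonds, which kept the neighbours of C8 away from the benzene ortho positions and left conjugation free to favour flatness. In the flat form, the forecaster took H9 to point at the lone pair of N7 in a mild attraction, and H1 to face the fluorine on C5 in a slightly favourable polar contact. The opposite flat form, with fluorine pushed against that lone pair, looked clearly worse to the forecaster. Some residual hydrogen crowding at H9 still suggested a shallow twist to the forecaster, shallower than in ordinary biaryls. Crossing the plane seemed cheap, the forecaster judged, as the loss from compressed contacts was nearly offset by better conjugation. The diethylaminomethyl and sulfoxide-bearing groups struck the forecaster as remote spectators.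

B: Now the calculation. At what angle do the ring planes meet?

A: The angle between the two ring planes is about 40° in the first minimum, 2° in the transition state and about 35° in the second minimum.

B: And the forecast's opening figure?

A: For the twist at the start the guess came to 22°, about 18° too narrow.

B: What happens at the contacts during the passage?

A: At the transition state, where N3 meets C9, N7···H9 is down to 2.20 Å. Where C1 passes C5, the nearest approach is H1···F6 at 2.22 Å.

B: What did that tool learn to reproduce?

A: The potential was built to copy ωB97M-V with def2-TZVPD.

B: And the frame around the axis?

A: C8-C2 runs from 1.46 Å through 1.47 Å in the transition structure to 1.46 Å. The angle C1-C8-C2 goes from 133° in the first minimum to 131° in the transition state and to 132° in the second minimum. The dihedral angle N3-C8-C2-C5 is -178° in the transition structure.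

B: On what scale do the energies stand?

A: Energies are gas-phase electronic energy, counted from the first minimum.

B: What does the passage cost?

A: The path crosses a barrier of 1.4 kcal/mol. The path began from a single starting conformer.

B: And the forecast's figure for that?

A: For the barrier the guess was 0.4 kcal/mol, 1.0 kcal/mol too low.

B: Where does the path end?

A: The end lies at 0.3 kcal/mol against the start, which counts as level.

B: What became of the opposite form?

A: A second flat form, N3 beside C5, was left out.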